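`c1coc([C:7](=[O:1])[SiH3:6])n1`

Si6-O1 has to form and Si6-C7 has to break in `c1coc([C:7](=[O:1])[SiH3:6])n1>>c1coc([C:7][O:1][SiH3:6])n1`. The step drawn here, read from left to right, is a 1,2-shift of silicon from carbon to oxygen in an acylsilane. The reactant `[O:1]=[C:7]([SiH3:6])c1ncco1` has three partners on the carbonyl carbon C7: O1 by a double bond, a silyl group whose Si6 bears three hydrogens, and a five-membered oxazole ring. That ring is attached through its carbon flanked by the ring oxygen and the ring nitrogen. Silicon passes from C7 to O1. In the product `[SiH3:6][O:1][C:7]c1ncco1`, O1 bridges Si6 and C7, and C7-O1 drops to a single bond. C7 then has two neighbours, O1 and the ring carbon, and carries no hydrogen. As drawn, it is a carbene carbon with two bonds. Every structure stays as optimised in the gas phase; a solvent model changes the energy alone; a barrier is counted from the reactant at its lowest located minimum; all barriers rest on electronic energies from B3LYP-D3(BJ)/def2-SVP. This step's barrier stands at 39.4 kcal/mol in the gas phase and at 39.2 kcal/mol in a conductor-like polarizable continuum model of acetonitrile, a shift of -0.2 kcal/mol with the change of medium. Across the 105 steps counted in this class, the median shift of the barrier is +1.0 kcal/mol; eight of ten lie between +0.2 kcal/mol and +1.7 kcal/mol; this step is one of the counted; it lies below that span. With a further step of the class in view, add 1.0 kcal/mol to its barrier in the gas phase to estimate the one in the conductor-like model of acetonitrile; that estimate has a margin of 0.8 kcal/mol (so far does the span reach from its median); the margin takes up the spread of the shift: how near a continuum model comes to a real solvent is another matter; with 0.8 kcal/mol of margin on 1.0 kcal/mol, eight cases of ten share the sign of the shift, while its size runs from +0.2 kcal/mol to +1.7 kcal/mol. This step's barrier by the rule is 39.4 kcal/mol plus 1.0 kcal/mol, which is 40.4 kcal/mol, while the conductor-like model of acetonitrile gives 39.2 kcal/mol, and that leaves 1.2 kcal/mol, outside the margin; without the 1.0 kcal/mol of the rule the gap is 0.2 kcal/mol, the smaller of the two: here the 1.0 kcal/mol takes the estimate further off.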